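Start with the groups on and next to the reacting atoms, and read them straight from the drawing: `N#C[C:8]#[N+:1][O-:9].CN(C)/[CH:4]=[CH:7]/C=O>>CN(C)[C@@H:4]1[O:9][N:1]=[C:8](C#N)[C@H:7]1C=O`. The step drawn here, read from left to right, is a 1,3-dipolar cycloaddition of a nitrile oxide to an alkene.

Which molecule is the nitrile oxide? It is `N#C[C:8]#[N+:1][O-:9]`. Look at its carbon, C8: it carries a cyano group and a triple bond to N1. N1 carries the formal plus charge and a single bond to O9, and O9 carries the formal minus charge. The reacting atoms of this molecule make a chain of three, C8, N1 and O9, with carbon at one end and oxygen at the other.

And the alkene? It is `CN(C)/[CH:4]=[CH:7]/C=O`. Its double bond joins C4 and C7, and each of these two carbons holds one hydrogen. C4 carries a dimethylamino group, attached through its nitrogen. C7 carries a formyl group, attached through its carbon, and the aldehyde oxygen stands one atom further out. You therefore have a nitrogen group on one alkene carbon and a carbonyl group on the other.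

What joins to what? Follow the labels across the arrow. The carbon with the cyano group bonds to the carbon with the formyl group: C8-C7 forms. The oxygen of the nitrile oxide bonds to the carbon with the dimethylamino group: O9-C4 forms. That makes two new bonds, one at each end of the chain.

What becomes of the multiple bonds? C8-N1 is a triple bond on the left of the arrow and a double bond on the right. C7-C4 drops to a single bond. As drawn, N1 and O9 have lost their formal charges.

What is new in `CN(C)[C@@H:4]1[O:9][N:1]=[C:8](C#N)[C@H:7]1C=O`? It has a five-membered ring, with O9 and N1 side by side in it.

Counted from the separated molecules; in this class two molecules meet at the saddle point; all at B3LYP-D3(BJ)/def2-SVP, geometries and harmonic frequencies too, as ideal gases at 298.15 K and 1 atm each. A Gibbs free energy of activation adds to the electronic barrier the changes in zero-point energy, thermal enthalpy and, times minus the temperature, entropy. The barrier goes from 5.4 kcal/mol in electronic energy to 16.1 kcal/mol in free energy: by +10.7 kcal/mol. By itself the entropy term is +11.1 kcal/mol: two molecules that moved freely are one unit at the saddle point, and that motion is now vibration. In the 1,460 reactions counted for this class the median correction is +13.2 kcal/mol, four in five from +11.6 kcal/mol to +14.5 kcal/mol; here it lies under that range. What to try on a further reaction of the class: add 13.2 kcal/mol, allow a margin of 1.6 kcal/mol; at least four cases in five stayed inside that. This reaction's own sum, 18.6 kcal/mol, misses the computed 16.1 kcal/mol by 2.5 kcal/mol: outside the margin.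

How often such an estimate holds was counted on some computed cases of the class; for further cases it may hold less often.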